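Swap one group on an alkyne for another: what changes at the transition state of its ring closure with dichloroketene, and what goes with the barrier?

Start with the difluoromethyl member, drawn with its reacting atoms labelled: `O=[C:2]=[C:7](Cl)Cl.CC[C:8]#[C:5]C(F)F>>CC[C:8]1=[C:5](C(F)F)[C:2](=O)[C:7]1(Cl)Cl`. What must happen here? You can read that off the drawing. C7-C8 forms and C2-C5 forms. C7-C2 drops to a single bond, and the triple bond C5-C8 becomes a double bond. The product has a four-membered ring.

Now make the one change. The chloro member keeps the ketene and takes `CC[C:8]#[C:5]Cl` in place of `CC[C:8]#[C:5]C(F)F`. Where does the change sit? On C5, an atom that gains a bond, C2-C5. In one member C5 carries a chlorine directly, and in the other it carries a carbon with two fluorines. C8, the other alkyne carbon, carries the ethyl group in both.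

That gives you three open questions. What happens to the barrier? Which new bond has come further in each transition state? And what differs at the reacting atoms?

Take the energies to begin with: here the level is ωB97M-V/def2-TZVP//B3LYP-D3(BJ)/def2-SVP in the gas phase, energies are told in electronic energy and a barrier is measured from the complex of the two partners, save where something else is named. In the calculation, going from the chloro member to the difluoromethyl member lowers the barrier in electronic energy above the complex of the two partners at ωB97M-V/def2-TZVP//B3LYP-D3(BJ)/def2-SVP in the gas phase by 1.3 kcal/mol, from 19.3 kcal/mol to 18.0 kcal/mol. What do the two barriers look like from the method that supplied the geometries? The difluoromethyl member has a barrier for the difluoromethyl member of 15.3 kcal/mol in electronic energy above the complex of the two partners at B3LYP-D3(BJ)/def2-SVP in the gas phase. The chloro member has a barrier for the chloro member of 16.3 kcal/mol in electronic energy above the complex of the two partners at B3LYP-D3(BJ)/def2-SVP in the gas phase. You can compare those two figures with the pair above for yourself.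

Next, the transition states, and here you need one definition: by bond order is meant the Wiberg bond order in the IAO basis, by charge the IAO charge, at B3LYP-D3(BJ)/def2-SVP. Begin with C2-C5, the bond that reaches the atom carrying the varied group, and set it against C7-C8. Which has come further? The optimised structures answer for each member in turn: at the transition state of the difluoromethyl member, C2-C5 is further along than C7-C8, and at the transition state of the chloro member, C2-C5 is further along than C7-C8. Where do they stand on the path? Computed from end to end, the transition state is early in both members.

Now put the two members side by side. Across the reacting atoms, the two members are about the same in the mean share of their change in bond order that the two forming bonds have made, the charge on C7, the charge on C2, the charge on C5 and the synchronicity, all at the transition state. Take that as a finding in its own right, and turn to what differs.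

Where does each step end? From the optimised minima, the reaction energy in electronic energy between the minima at the two ends of the path at ωB97M-V/def2-TZVP//B3LYP-D3(BJ)/def2-SVP in the gas phase for the chloro member, -59.0 kcal/mol, is lower than that for the difluoromethyl member, -52.6 kcal/mol.

Then look at C8, the carbon with the ethyl group, where C7 arrives. What charge does it carry in each member? Here the charge on C8 at the transition state of the chloro member, 0.08 e, is more negative than that at the transition state of the difluoromethyl member, 0.13 e.

Does the charge on C8 go along with the barrier in this pair?

In this pair the lower barrier in electronic energy above the complex of the two partners at ωB97M-V/def2-TZVP//B3LYP-D3(BJ)/def2-SVP in the gas phase goes with the more positive charge on C8 at the transition state.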